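Student: How far does the barrier of this step differ from one level of theory to the next: `C[B@@H-:4](c1ccoc1)[N+:6](C)=[CH2:1]>>C[B:4](c1ccoc1)[N:6](C)[CH3:1]`?

Tutor: Start with the bonds that have to be made and broken. H4-C1 forms and B4-H4 breaks, with H4 passing from boron to the carbon of the methylene end. C1-N6 drops to a single bond: on the left C1 is doubly bonded to N6, on the right singly.

Now read the left side atom by atom. B4 carries a methyl group, a five-membered ring with one oxygen, H4 and N6, and it bears a formal negative charge. N6 carries a methyl group and C1, and it bears a formal positive charge. On the right both charges are gone. B4 holds three groups, and N6 holds B4, its methyl group and C1, now a methyl group whose third hydrogen is H4.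

As drawn, from left to right, this step is a hydride shift from boron to carbon in the Lewis adduct of a borane and an imine. The step starts from the Lewis adduct of the borane and the imine, and the B-N bond stays; the saddle point and the path are computed here for that adduct alone, in the gas phase.

The saddle point and the minima on both sides were optimised at B3LYP-D3(BJ)/def2-SVP. Every other level here is a single point on those geometries. The structures stay as they are, and only the way of evaluating the energy changes.

Two questions are open. How high does the saddle point lie for H4 on its way from B4 to C1? And how far apart do the levels place it? One convention comes ahead of any number: unless the sentence names something else, read every energy as electronic energy at B3LYP-D3(BJ)/def2-SVP in the gas phase and every barrier as measured from the reactant at its lowest located minimum.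

For this passage of H4, the calculation finds a barrier that comes to 30.3 kcal/mol above the reactant at its lowest located minimum, in electronic energy at B3LYP-D3(BJ)/def2-SVP in the gas phase. The next single point on the same structures brings a barrier that comes to 30.7 kcal/mol above the reactant at its lowest located minimum, in electronic energy at B3LYP/def2-SVP//B3LYP-D3(BJ)/def2-SVP in the gas phase. The remaining one yields a barrier that comes to 30.2 kcal/mol above the reactant at its lowest located minimum, in electronic energy at M06-2X/6-31G(d)//B3LYP-D3(BJ)/def2-SVP in the gas phase.

Now the step as a whole, from one minimum to the other. It carries a reaction energy that comes to -33.3 kcal/mol between the reactant and the product, each at its lowest located minimum, in electronic energy at B3LYP-D3(BJ)/def2-SVP in the gas phase. Taking the levels in the same sequence, next comes a reaction energy that comes to -34.1 kcal/mol between the reactant and the product, each at its lowest located minimum, in electronic energy at B3LYP/def2-SVP//B3LYP-D3(BJ)/def2-SVP in the gas phase. The remaining entry is a reaction energy that comes to -33.4 kcal/mol between the reactant and the product, each at its lowest located minimum, in electronic energy at M06-2X/6-31G(d)//B3LYP-D3(BJ)/def2-SVP in the gas phase.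

That leaves your question, the distance between the barriers. Set against B3LYP-D3(BJ)/def2-SVP, B3LYP/def2-SVP//B3LYP-D3(BJ)/def2-SVP moves the barrier, counted from the reactant at its lowest located minimum, by 0.4 kcal/mol: the two values count as about the same; both barriers are in electronic energy in the gas phase. For the remaining single point, set against B3LYP-D3(BJ)/def2-SVP, M06-2X/6-31G(d)//B3LYP-D3(BJ)/def2-SVP moves the barrier, counted from the reactant at its lowest located minimum, by 0.1 kcal/mol: the two values count as about the same; both barriers are in electronic energy in the gas phase.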